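I start at the reactant end, with every bond as drawn. The step in front of me is `CO[C:3]1=[N:8][C@@H:4](c2ccncc2)[CH2:5]1>>CO[C:3](/[N:8]=[CH:4]\c1ccncc1)=[CH2:5]`.

The reactant holds a four-membered ring. Going round it, I meet C3, N8, C4 and C5. C3 carries a methoxy group and has a double bond to N8. C4 carries one hydrogen and a pyridine ring. C5 is a methylene group that links C4 back to C3. That is the whole left side.

Now the right side. The ring is gone. I read an open chain that runs C5, C3, N8, C4. C5 is a terminal methylene with a double bond to C3. C3 still carries the methoxy group and has a single bond to N8. N8 has a double bond to C4, and C4 still carries its hydrogen and the pyridine ring. The same atoms stand on both sides, so this is a rearrangement of one molecule.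

As drawn, from left to right, this step is a four-electron ring opening of a 1-azetine.

I go through the changes one at a time and commit to each. C5-C4 breaks. C5-C3 rises to a double bond. N8-C4 rises to a double bond. C3-N8 drops to a single bond. One bond breaks and three change order. All four sit in the ring of the reactant, so the ring itself is where I keep my eyes.

Three things are open. Where along the path does the transition state lie? How high is it? In how many stages do the bonds change? I settle on one bond to follow, the one that breaks, and I will read the rest of the answers as I walk.

I need my terms fixed now. By bond order is meant the Wiberg bond order in the IAO basis, by charge the IAO charge. What follows is electronic energy at B3LYP-D3(BJ)/def2-SVP in the gas phase wherever nothing else is named, with each barrier counted from the minimum at the reactant end of the path.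

I walk on from the reactant end and look at the ring bond that breaks: at 4% of the stretch of the path in which the bonds change the electronic energy at B3LYP-D3(BJ)/def2-SVP in the gas phase is 13.0 kcal/mol above the minimum at the reactant end of the path, with C5-C4 at 1.75 Å (bond order 0.90).

Next I look for the top of the path. The transition state comes at 46% of the stretch of the path in which the bonds change. Judged by how far the bond changes have come, the transition state is central.

How high is that top? The calculation finds a barrier of 36.6 kcal/mol in electronic energy above the minimum at the reactant end of the path at B3LYP-D3(BJ)/def2-SVP in the gas phase, and beside it stands a barrier of 42.3 kcal/mol in electronic energy above the minimum at the reactant end of the path at ωB97M-V/def2-TZVP//B3LYP-D3(BJ)/def2-SVP in the gas phase.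

Now the breaking bond itself, at the stage where I have arrived. C5-C4 is half changed at 45% of the stretch of the path in which the bonds change.

And the number of stages? Along the path the bonds change in one stage.

I cross the top and look at the same ring bond again: at 74% of the stretch of the path in which the bonds change the electronic energy at B3LYP-D3(BJ)/def2-SVP in the gas phase is 26.9 kcal/mol above the minimum at the reactant end of the path, with C5-C4 at 2.48 Å (bond order 0.19).

At 74% of that stretch the path is not yet at its end: the energy there lies 20.7 kcal/mol above the minimum at the product end of the path. The whole step comes out with a 6.2 kcal/mol reaction energy in electronic energy between the minima at the two ends of the path at B3LYP-D3(BJ)/def2-SVP in the gas phase.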